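`C/N=[CH:2]\[NH2:3].C=[C:7]=[O:4]`

Which bonds have to be made and which broken, and between which of the labelled atoms C2, N3, O4 and C7? You can read them off the reaction: `C/N=[CH:2]\[NH2:3].C=[C:7]=[O:4]>>C=[C:7]([O:4]/[CH:2]=N\C)[NH2:3]`. Steps of two public data sets, computed anew, with the same pattern of forming, breaking and order-changing bonds between the same elements make up its class. Take the two molecules one at a time. On the left you have a small amidine, `C/N=[CH:2]\[NH2:3]`: C2 carries one hydrogen, a double bond to a nitrogen with a methyl group on it, and a single bond to N3, the nitrogen of an amino group. Beside it stands ketene, `C=[C:7]=[O:4]`: C7 sits between a methylene end and O4, with a double bond to each. So what has to happen to these atoms? C7-N3 forms, a new bond from the amino nitrogen to the ketene carbon. C2-O4 forms, a new bond from the amidine carbon to the ketene oxygen. N3-C2 breaks, and that separates the amino group from the amidine carbon. C7-O4 drops to a single bond. Where do these four bonds lie? You can trace them around one set of atoms: at the saddle point C2, N3, C7 and O4 form a ring of four atoms. What about the hydrogens? Each stays where it is drawn: N3 keeps two and C2 keeps one. What is new in the product, `C=[C:7]([NH2:3])[O:4]/[CH:2]=N\C`? C7 now bears the methylene end, the amino group and O4, and O4 links it to C2, which carries its one hydrogen and its double bond to the methyl-bearing nitrogen. The geometries come from B3LYP-D3(BJ)/def2-SVP; the barriers, electronic energies in the gas phase, count from the separated molecules. Between M06-2X/def2-TZVP and ωB97M-V/def2-TZVP this step's barrier moves by -0.7 kcal/mol: from 39.3 kcal/mol to 38.6 kcal/mol. Over 121 steps of the class, computed alike, that change has a median of -1.0 kcal/mol; its middle eight tenths run from -2.4 kcal/mol to -0.1 kcal/mol: this step lies inside that span. Add the class's median to a barrier at M06-2X/def2-TZVP: in eight of ten or more of these steps the sum lay within 1.4 kcal/mol of the barrier at ωB97M-V/def2-TZVP; on a next step of the class allow for as much. For this step too the sum came within the allowance: 38.3 kcal/mol, 0.3 kcal/mol from its barrier at ωB97M-V/def2-TZVP; with nothing added the two barriers lie 0.7 kcal/mol apart; this step is one of the 121 steps counted.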